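`C=C[N:5]=[N+:7]=[N-:9].c1coc(C[C:3]#[CH:1])n1>>C=C[n:5]1[n:7][n:9][cH:1][c:3]1Cc1ncco1`

`C=C[N:5]=[N+:7]=[N-:9].COC(=O)CC[C:3]#[CH:1]>>C=C[n:5]1[n:7][n:9][cH:1][c:3]1CCC(=O)OC`

Read from left to right, both reactions drawn here are of one class: each is a 1,3-dipolar cycloaddition of an azide to an alkyne.

One change separates the two structures: the methylene carbon attached to C3 bears an oxazol-2-yl ring in the oxazol-2-yl member and a (methoxycarbonyl)methyl group in the (methoxycarbonyl)methyl member. The changed group stays off the reacting atoms: one methylene carbon stands between it and C3. The oxazole ring is five-membered, with one oxygen and one nitrogen, and it is joined through the carbon between those two. The (methoxycarbonyl)methyl group is a methylene carbon carrying a methyl ester.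

Everything else is shared. Same azide in both: an ethenyl group on N5, then the chain N5, N7, N9, with N9 at the end. Each alkyne is terminal: C1 carries the hydrogen, C3 carries the side chain, and a triple bond joins them.

Two bonds form, N5-C3 and N9-C1, the same two in both reactions, and no bond breaks as drawn. Each product is a triazole, a five-membered ring of three nitrogens and two carbons. In that ring N5 keeps the ethenyl group, C1 keeps its hydrogen, and C3 keeps the methylene carbon with the changed group, so the two substituents stand on neighbouring ring atoms.

All barriers here are electronic energies from one level, B3LYP-D3(BJ)/def2-SVP; two barriers that lie 1.0 kcal/mol or less apart count as too close to call; a barrier means, for both members, the height above the separated molecules; both media use one set of geometries, optimised in the gas phase.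

In the gas phase one finds a barrier of 10.9 kcal/mol for the oxazol-2-yl member and of 12.6 kcal/mol for the (methoxycarbonyl)methyl member; between the two lies a gap of 1.7 kcal/mol, the oxazol-2-yl member being the lower.

For the oxazol-2-yl member the barrier in a conductor-like polarizable continuum model of toluene is 12.3 kcal/mol, for the (methoxycarbonyl)methyl member it is 14.0 kcal/mol, a gap of 1.7 kcal/mol with the oxazol-2-yl member as the lower.

With the change of medium the oxazol-2-yl member's barrier moves by +1.4 kcal/mol and the (methoxycarbonyl)methyl member's by +1.4 kcal/mol: taken as the (methoxycarbonyl)methyl member's barrier less the oxazol-2-yl member's, the gap is +1.7 kcal/mol before the change and after, the same to the tenth.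

For the 420 pairs counted in this class, which 327 reactions make up, a barrier's move has a median size of 1.2 kcal/mol, a gap's move one of 0.2 kcal/mol, and eight of ten gaps move by no more than 0.5 kcal/mol; among the 226 pairs with a called gap in the gas phase the order is the same in the conductor-like model of toluene for 201, the other way round for none and too close to call for 25; this pair is one of those counted.

Turning to a further pair of the class, the gap in the gas phase carries over to the conductor-like model of toluene as it is, within 0.5 kcal/mol in eight cases of ten; against a gap's 0.2 kcal/mol, a barrier's own median move is 1.2 kcal/mol: twice as much or more; how true the continuum model is lies outside these numbers.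

Here the gap moves by 0.0 kcal/mol, which is within the allowance of 0.5 kcal/mol; the order of the two holds, with the oxazol-2-yl member the lower in the gas phase as in the conductor-like model of toluene.

How often such an estimate holds was counted on some computed cases of the class; for further cases it may hold less often.

The gas-phase barriers are better taken from ωB97M-V/def2-TZVP, which on the same geometries gives 18.1 kcal/mol for the oxazol-2-yl member and 19.7 kcal/mol for the (methoxycarbonyl)methyl member.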